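I read the drawing before anything else: `O=[C:7]1[CH2:3][C:2](C2CCC2)=[C:5](Cl)[CH2:9][O:6]1>>O=[C:7]=[O:6].Cl[C:5]([C:2](C1CCC1)=[CH2:3])=[CH2:9]`. On C2 sits a cyclobutyl group. On C5 sits a chlorine. C2 and C5 share the ring's double bond. C3 is a methylene that stands between C2 and the carbonyl carbon C7. C9 is a methylene that stands between C5 and the ring oxygen O6. The chlorine therefore sits on the ring carbon next to C9, and the cyclobutyl group sits on the ring carbon next to C3. The ring as drawn has six atoms.

Now the right-hand side. I find carbon dioxide, built from C7, O6 and the carbonyl oxygen. The other fragment is a diene with methylene ends at C3 and C9. The chlorine stays on C5 and the cyclobutyl group stays on C2.

So I can write down the bond changes. Two bonds break: C3-C7 and C9-O6. C3-C2 rises to a double bond. C5-C9 rises to a double bond. C2-C5 drops to a single bond. O6-C7 rises to a double bond. That settles the bookkeeping.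

The step drawn here, read from left to right, is a retro-hetero-Diels-Alder loss of carbon dioxide from a 3,6-dihydro-2-pyranone to a diene.

Now the forecaster's side of it. The forecaster reasoned that six electrons would move in a cycle. From that one would expect a single transition state and no intermediate, with the path running in one stage. The forecaster judged C9-O6 to be the weaker and more polar of the two breaking bonds. It reasoned that stretching this bond would put positive character on C9. That character should spread into the neighbouring double bond. The forecaster expected the chlorine on C5 and the cyclobutyl group on C2 to lend support, though it was probably mistaken about the chlorine, which sits on the middle carbon of the allyl unit and mainly withdraws electron density there. The forecaster expected no such help for C3-C7. So C9-O6 should lengthen first, and C3-C7 should come later in the same stage. The forecaster expected both ring bonds to be considerably stretched at the transition state, so it judged that state to be late. The forecaster inferred its figure for the barrier from the strong heating that it assumed for this step.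

I turn to the path now and start at the reactant end. Unless something else is named, an energy here is an electronic energy at B3LYP-D3(BJ)/def2-SVP in the gas phase, and a barrier is counted from the minimum at the reactant end of the path. The bond orders are of Wiberg's kind, in the IAO basis and the charges are IAO charges.

I stop at the two breaking ring bonds. At 2% of the stretch of the path in which the bonds change the electronic energy at B3LYP-D3(BJ)/def2-SVP in the gas phase is 13.2 kcal/mol above the minimum at the reactant end of the path, with C3-C7 at 1.53 Å (bond order 0.94), C9-O6 at 1.59 Å (0.85).

Next I go to the top of the climb. Where is it? The transition state comes at 52% of the stretch of the path in which the bonds change. What do the same two ring bonds look like at that saddle point? At 52% of the stretch of the path in which the bonds change the electronic energy at B3LYP-D3(BJ)/def2-SVP in the gas phase is 39.7 kcal/mol above the minimum at the reactant end of the path, with C3-C7 at 1.74 Å (bond order 0.65), C9-O6 at 2.20 Å (0.28). At 52% of that stretch the path is not yet at its end: the energy there lies 40.3 kcal/mol above the minimum at the product end of the path. The step has a reaction energy of -0.6 kcal/mol in electronic energy between the minima at the two ends of the path at B3LYP-D3(BJ)/def2-SVP in the gas phase.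

How far along is the saddle point, then? The blind forecast that the transition state would be late does not hold: judged by how far the bond changes have come, the transition state is central.

I commit to that and take up the next question. Do the two breaking bonds move one after the other? I check each bond on its own. C9-O6 reaches half of its change at 39% of the stretch of the path in which the bonds change. C3-C7 reaches half of its change at 62% of that stretch. At the transition state, C9-O6 is further along than C3-C7. Concerning the sequence, the blind forecast that C9-O6 would change before C3-C7 along the path holds: along the path C9-O6 changes before C3-C7. The forecast that the path would run in one stage holds: along the path the bonds change in one stage.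

One question remains open for me. How high is the climb? The calculation gives a 39.7 kcal/mol barrier in electronic energy above the minimum at the reactant end of the path at B3LYP-D3(BJ)/def2-SVP in the gas phase. Beside it stands a 45.4 kcal/mol barrier in electronic energy above the minimum at the reactant end of the path at ωB97M-V/def2-TZVP//B3LYP-D3(BJ)/def2-SVP in the gas phase. On the height of the climb, the blind forecast of 33.0 kcal/mol for the barrier in electronic energy above the minimum at the reactant end of the path at B3LYP-D3(BJ)/def2-SVP in the gas phase lies 6.7 kcal/mol under the calculated value.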